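The reactant of `C[C@@H:7]1[C:6](=O)[CH:2]=[C:8]1c1cccc(C#N)c1>>C/[CH:7]=[C:8](/c1cccc(C#N)c1)[CH:2]=[C:6]=O` is a ketone in a four-membered carbon ring, whose atoms run from C6 through C2, C8 and C7 back to C6. C6 is the carbonyl carbon and carries the ring's oxygen. Its neighbour C2 carries one hydrogen and is joined by the ring's only carbon-carbon double bond to C8. On C8 sits a phenyl ring with a cyano group meta to the point of attachment. C7, the stereocentre of the reactant, lies between C8 and C6 and carries a methyl group and one hydrogen. In the reaction, C6-C7 breaks and the ring opens to a chain. C6-C2 rises to a double bond, C8-C7 rises to a double bond, and C2-C8 drops to a single bond. In the open-chain product, C6 bears two double bonds, one to its oxygen and one to C2, and C7 is now a doubly bonded carbon attached to C8.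

This reaction's class has a card (a summary in numbers, counted over reactions of one class), which rests on 40 reactions of our own computing; each is, as drawn, an electrocyclic ring opening of a cyclobutenone to a vinylketene; these reactions all start from a 4-methylcyclobutenone with a group at position 3; for each the path counted is the one that forms the new stereogenic double bond in the (E) form. The level is ωB97M-V/def2-TZVP//B3LYP-D3(BJ)/def2-SVP in the gas phase, the energies are electronic, and a barrier counts from the minimum at the reactant end of the path. The barriers on the card centre on a median of 31.4 kcal/mol and, for eight of ten, stay between 28.8 kcal/mol and 32.1 kcal/mol. As an estimate for a member left out, the median of the others has a mean absolute error of 1.0 kcal/mol; for 78% of the members it lies within two kcal/mol. Made without this reaction, the estimate is 31.4 kcal/mol. This reaction's barrier from the calculation itself is 31.1 kcal/mol. Among the card's barriers this one lies inside the span that holds eight of ten. At 0.3 kcal/mol too high, the estimate's miss is smaller than the card's mean error of 1.0 kcal/mol. At the saddle point, C6-C7: between 2.09 Å and 2.14 Å in eight of ten of the card's reactions, 2.11 Å by the card's estimate, 2.11 Å in the calculation.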